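I start from the drawing. The ring partner is `O=C1C=C(Cl)C(=O)[CH:8]=[CH:2]1`, a six-membered ring with two carbonyl groups. C2 and C8 are joined by a double bond. Each carries one hydrogen, and each sits next to a ring carbonyl carbon. The chlorine stands on the other double bond of the ring, away from the reacting atoms.

The second molecule is `FC(F)(F)[C:5](=[O:1])[O:6][OH:9]`. C5 carries the trifluoromethyl group, the carbonyl oxygen O1 and the oxygen O6. O6 is bonded to O9, and O9 carries H9.

Now the products, `O=C1C=C(Cl)C(=O)[C@H:8]2[C@@H:2]1[O:9]2` and `FC(F)(F)[C:5]([OH:1])=[O:6]`. O9 ends up bridging C2 and C8 in a three-membered ring. I commit to the bond list. C2-O9 forms. C8-O9 forms. O9-O6 breaks. O9-H9 breaks, and H9-O1 forms, so the hydrogen passes to the former carbonyl oxygen. C2-C8 drops to a single bond. In the acid that leaves, O6 is drawn as the carbonyl oxygen and O1 as the hydroxyl oxygen.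

The structures of the saddle point and of the minima were optimised at B3LYP-D3(BJ)/def2-SVP. Every other level is a single point on those structures.

What is open? How high is the barrier at the level of the optimisation? What does each of the other levels give for it? How is the reaction energy placed at each of them?

One convention before any energy: what follows is electronic energy at B3LYP-D3(BJ)/def2-SVP in the gas phase wherever nothing else is named, with each barrier counted from the separated molecules.

For the climb to the saddle point, the optimisation itself yields a 13.8 kcal/mol barrier in electronic energy above the separated molecules at B3LYP-D3(BJ)/def2-SVP in the gas phase. I take the others by name, one after another. Next stands a 17.5 kcal/mol barrier in electronic energy above the separated molecules at B3LYP/6-31G(d)//B3LYP-D3(BJ)/def2-SVP in the gas phase. Then I have a 19.4 kcal/mol barrier in electronic energy above the separated molecules at PBE0-D3(BJ)/def2-TZVP//B3LYP-D3(BJ)/def2-SVP in the gas phase. Then comes a 30.6 kcal/mol barrier in electronic energy above the separated molecules at M06-2X/def2-TZVP//B3LYP-D3(BJ)/def2-SVP in the gas phase. The two remaining levels give a 26.1 kcal/mol barrier in electronic energy above the separated molecules at ωB97X-D/def2-TZVP//B3LYP-D3(BJ)/def2-SVP in the gas phase and a 25.7 kcal/mol barrier in electronic energy above the separated molecules at ωB97M-V/def2-TZVP//B3LYP-D3(BJ)/def2-SVP in the gas phase.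

Now the two sides of the step. The calculation finds a reaction energy of -43.8 kcal/mol in electronic energy between the separate, relaxed molecules of the two sides at B3LYP-D3(BJ)/def2-SVP in the gas phase. The second level has a reaction energy of -41.6 kcal/mol in electronic energy between the separate, relaxed molecules of the two sides at B3LYP/6-31G(d)//B3LYP-D3(BJ)/def2-SVP in the gas phase. After it I note a reaction energy of -47.0 kcal/mol in electronic energy between the separate, relaxed molecules of the two sides at PBE0-D3(BJ)/def2-TZVP//B3LYP-D3(BJ)/def2-SVP in the gas phase. The fourth entry is a reaction energy of -50.4 kcal/mol in electronic energy between the separate, relaxed molecules of the two sides at M06-2X/def2-TZVP//B3LYP-D3(BJ)/def2-SVP in the gas phase. The remaining pair reads a reaction energy of -47.6 kcal/mol in electronic energy between the separate, relaxed molecules of the two sides at ωB97X-D/def2-TZVP//B3LYP-D3(BJ)/def2-SVP in the gas phase and a reaction energy of -47.1 kcal/mol in electronic energy between the separate, relaxed molecules of the two sides at ωB97M-V/def2-TZVP//B3LYP-D3(BJ)/def2-SVP in the gas phase.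

Now the shifts, same order. In electronic energy in the gas phase, the change from B3LYP-D3(BJ)/def2-SVP to B3LYP/6-31G(d)//B3LYP-D3(BJ)/def2-SVP raises the barrier, counted from the separated molecules, by 3.7 kcal/mol. In electronic energy in the gas phase, the change from B3LYP-D3(BJ)/def2-SVP to PBE0-D3(BJ)/def2-TZVP//B3LYP-D3(BJ)/def2-SVP raises the barrier, counted from the separated molecules, by 5.5 kcal/mol. In electronic energy in the gas phase, the change from B3LYP-D3(BJ)/def2-SVP to M06-2X/def2-TZVP//B3LYP-D3(BJ)/def2-SVP raises the barrier, counted from the separated molecules, by 16.7 kcal/mol. In electronic energy in the gas phase, the change from B3LYP-D3(BJ)/def2-SVP to ωB97X-D/def2-TZVP//B3LYP-D3(BJ)/def2-SVP raises the barrier, counted from the separated molecules, by 12.3 kcal/mol. In electronic energy in the gas phase, the change from B3LYP-D3(BJ)/def2-SVP to ωB97M-V/def2-TZVP//B3LYP-D3(BJ)/def2-SVP raises the barrier, counted from the separated molecules, by 11.8 kcal/mol.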